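`C=C[C:3]#[N+:1][O-:9].FC(F)(F)Oc1cccc([CH:4]=[O:5])c1`

Let us start with the ring of five atoms in which the bonds change: C3, N1, O9, C4 and O5. The board carries the whole reaction: `C=C[C:3]#[N+:1][O-:9].FC(F)(F)Oc1cccc([CH:4]=[O:5])c1>>C=C[C:3]1=[N:1][O:9][C@H:4](c2cccc(OC(F)(F)F)c2)[O:5]1`. The step drawn here, read from left to right, is a 1,3-dipolar cycloaddition of a nitrile oxide to a carbonyl group.

On the left we read C3, N1 and O9 as a chain of three atoms. C3 is triple-bonded to N1, N1 carries a formal plus, O9 a formal minus, and C3 also bears a vinyl group. The other molecule is an aromatic aldehyde. C4 is the carbonyl carbon, double-bonded to O5, it holds one hydrogen, and its benzene ring carries a trifluoromethoxy group meta to C4. On the right we count two new bonds, C3-O5 and O9-C4, so the two ends of the chain, C3 and O9, are both tied into the carbonyl group. The carbon-oxygen bond O5-C4 drops to a single bond, and C3-N1 stands as a double bond in the drawn product. In the new ring C4 stands between O9 and O5, and it is now a stereocentre.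

Before we put numbers on the board, we fix our terms. For what comes, the level is B3LYP-D3(BJ)/def2-SVP in the gas phase and the energies are given in electronic energy, unless something else is named; a barrier is counted from the complex of the two partners. Throughout, by bond order is meant the Wiberg bond order in the IAO basis, by charge the IAO charge.

Where do C3-O5 and O9-C4 stand on the climb? At 26% of the stretch of the path in which the bonds change the electronic energy at B3LYP-D3(BJ)/def2-SVP in the gas phase is 15.7 kcal/mol above the complex of the two partners, with C3-O5 at 2.10 Å (bond order 0.17), O9-C4 at 2.27 Å (0.17).

Where along that stretch does the transition state lie, with its ring of C3, N1, O9, C4 and O5? The transition state lies at 41% of the stretch of the path in which the bonds change.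

How high does it stand? We find a barrier in electronic energy above the complex of the two partners at B3LYP-D3(BJ)/def2-SVP in the gas phase that comes to 18.2 kcal/mol, and right beside it a barrier in electronic energy above the complex of the two partners at ωB97M-V/def2-TZVP//B3LYP-D3(BJ)/def2-SVP in the gas phase that comes to 18.0 kcal/mol.

How far have the bond changes come at that point? Judged by how far the bond changes have come at the transition state, 32% on average (under 40% early, over 60% late), the transition state is early; the per cent of the stretch says where it lies on the way, which is another measure. The path has a single stage.

We return to the pairs C3, O5 and O9, C4 on the other side of the saddle point: at 99% of the stretch of the path in which the bonds change the electronic energy at B3LYP-D3(BJ)/def2-SVP in the gas phase is 16.9 kcal/mol below the complex of the two partners, with C3-O5 at 1.38 Å (bond order 1.00), O9-C4 at 1.51 Å (0.87). The point at 99% of that stretch is not the path's end: its energy stands 2.4 kcal/mol above the minimum at the product end of the path. The calculation gives a reaction energy in electronic energy between the minima at the two ends of the path at B3LYP-D3(BJ)/def2-SVP in the gas phase that comes to -19.3 kcal/mol. On the same geometries the more reliable ωB97M-V/def2-TZVP gives this step a reaction energy of -30.8 kcal/mol.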